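`C[C@@H:7]1[N:6]=[N:5][CH2:3][CH:1]=[C:4]1Cc1ccccc1`

C7-N6 and C3-N5 are the two bonds that have to break in `C[C@@H:7]1[N:6]=[N:5][CH2:3][CH:1]=[C:4]1Cc1ccccc1>>C/[CH:7]=[C:4](\Cc1ccccc1)[CH:1]=[CH2:3].[N:6]#[N:5]`. As drawn, from left to right, this step is a retro-Diels-Alder loss of dinitrogen from a 3,6-dihydropyridazine to a diene. The other four changes fall on pairs that are already bonded in the reactant: C7-C4, C1-C3, N5-N6 and C4-C1.

Going round the six-membered ring of the reactant: C7, N6, N5, C3, C1, C4, and back to C7. N5 and N6 share a nitrogen-nitrogen double bond, and each nitrogen has one carbon neighbour, N6 on C7 and N5 on C3. C3 is a ring methylene, bonded to N5 and C1, and it carries nothing beyond its two hydrogens. C1 bears one hydrogen and is double-bonded to C4. C4 has no hydrogen: its substituent is the benzyl group, a methylene linking it to a phenyl ring, and that phenyl ring has no bond on the list of changes. C7 bears a methyl group and one hydrogen, and it is the one stereocentre of the reactant as drawn.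

With C7-N6 and C3-N5 broken, N5-N6 rises to a triple bond, and that pair stands free as dinitrogen. The carbon fragment is an open-chain diene: C7-C4 rises to a double bond, C1-C3 rises to a double bond, and C4-C1 drops to a single bond. C7 now bears the methyl group and one hydrogen on a doubly bonded carbon, so its stereocentre is gone, C3 is a terminal methylene, and C4 still carries the benzyl group.

In this class one molecule passes through the saddle point; level, geometries and harmonic frequencies: B3LYP-D3(BJ)/def2-SVP, gas phase; both barriers count from the reactant at its lowest located minimum. Added here is the change in zero-point energy, the energy that a molecule's vibrations keep even at absolute zero. 9.5 kcal/mol in electronic energy, 7.4 kcal/mol with zero-point energy: a correction of -2.1 kcal/mol. 337 reactions counted for the class: a median correction of -1.8 kcal/mol, four in five between -2.0 kcal/mol and -1.6 kcal/mol. A margin of 0.2 kcal/mol around the electronic barrier less 1.8 kcal/mol took in at least four in five of these reactions: keep it for a further reaction. Here: 9.5 kcal/mol less 1.8 kcal/mol leaves 7.7 kcal/mol, against 7.4 kcal/mol computed: 0.3 kcal/mol apart, outside the margin.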